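On the left of `FC(F)(F)[C:2]#[N+:6][O-:4].C1C[C:7](=[O:8])C1>>FC(F)(F)[C:2]1=[N:6][O:4][C:7]2(CCC2)[O:8]1` a trifluoromethyl group sits on C2. That carbon is joined by a triple bond to N6, which carries the positive charge, and N6 is joined to O4, which carries the negative charge. In the second molecule, C7 is a carbonyl carbon with a double bond to O8. Its other two neighbours are methylene groups. That molecule is a ring of four carbons.

On the right, C2-O8 forms and O4-C7 forms, and O8-C7 drops to a single bond. C2-N6 stands as a double bond in the product. The reacting atoms form a ring of five atoms at the transition state.

The step drawn here, read from left to right, is a 1,3-dipolar cycloaddition of a nitrile oxide to a carbonyl group.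

How high is the barrier of this step? From where is it counted, and how far does its value depend on the method applied to the same structures?

Any height needs a convention, and for this text the level is ωB97M-V/def2-TZVP//B3LYP-D3(BJ)/def2-SVP in the gas phase and the energies are given in electronic energy, unless something else is named; a barrier is counted from the separated molecules. The climb to the saddle point comes out as a 15.0 kcal/mol barrier in electronic energy above the separated molecules at ωB97M-V/def2-TZVP//B3LYP-D3(BJ)/def2-SVP in the gas phase.

The separated molecules are one possible start. The two partners also form a complex, a minimum at the reactant end of the path. The same saddle point then stands at a 20.4 kcal/mol barrier in electronic energy above the complex of the two partners at ωB97M-V/def2-TZVP//B3LYP-D3(BJ)/def2-SVP in the gas phase.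

How far apart do these two zeros lie on the level of the geometries themselves? Counted from the complex of the two partners the barrier in electronic energy at B3LYP-D3(BJ)/def2-SVP in the gas phase is 6.9 kcal/mol higher than counted from the separated molecules. The depth of the complex is no sharp number here: in a double-zeta basis close partners borrow each other's basis functions, and that lowers both the complex and the transition state by a few kcal/mol against the separated molecules.

Now the saddle point stays where it is and the method changes. What does each method give for the same structures? On the geometries optimised at B3LYP-D3(BJ)/def2-SVP, the saddle point's and those of the minima on both sides, the barrier in electronic energy above the separated molecules in the gas phase comes to 12.9 kcal/mol at B3LYP-D3(BJ)/def2-SVP, 11.1 kcal/mol at B3LYP-D3(BJ)/6-31G(d), 17.3 kcal/mol at ωB97X-D/6-311+G(d,p), 19.0 kcal/mol at ωB97X-D/def2-TZVP and 15.0 kcal/mol at ωB97M-V/def2-TZVP.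

Each of these can be held against the level of the geometry. Within one functional, going from B3LYP-D3(BJ)/def2-SVP to B3LYP-D3(BJ)/6-31G(d)//B3LYP-D3(BJ)/def2-SVP, in electronic energy in the gas phase, lowers the barrier, counted from the separated molecules, by 1.8 kcal/mol. Across to another functional, going from B3LYP-D3(BJ)/def2-SVP to ωB97X-D/6-311+G(d,p)//B3LYP-D3(BJ)/def2-SVP, in electronic energy in the gas phase, raises the barrier, counted from the separated molecules, by 4.4 kcal/mol. On that second functional with another basis set, going from B3LYP-D3(BJ)/def2-SVP to ωB97X-D/def2-TZVP//B3LYP-D3(BJ)/def2-SVP, in electronic energy in the gas phase, raises the barrier, counted from the separated molecules, by 6.1 kcal/mol.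

Where does the step lead, once both new bonds stand in the ring of the product?

The step has a reaction energy in electronic energy between the minima at the two ends of the path at ωB97M-V/def2-TZVP//B3LYP-D3(BJ)/def2-SVP in the gas phase that comes to -35.7 kcal/mol.

The same path has a reaction energy in electronic energy between the minima at the two ends of the path at B3LYP-D3(BJ)/def2-SVP in the gas phase that comes to -26.5 kcal/mol.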